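In `CC/[N:9]=[C:7](\C)[N:8](c1ccco1)[C:4](C)=O>>CC[N:9](/[C:7](C)=[N:8]/c1ccco1)[C:4](C)=O`, which bonds change, what barrier does the step have, and where does it stand in its class?

The bond C4-N9 has to be made and the bond C4-N8 has to be broken. As drawn, from left to right, this step is a 1,3-shift of an acyl group between the two nitrogens of an amidine. The reactant is an amidine in which N9 carries an ethyl group and is drawn double-bonded to C7, C7 carries a methyl group, and N8 is joined to C7 by a single bond. N8 also carries a furan ring, attached through the ring carbon next to the ring oxygen, and the acetyl group, whose carbonyl carbon is C4. Beyond N8, C4 holds a methyl group and a doubly bonded oxygen. In the product, C4 has passed to N9, which has three single bonds, to the ethyl group, to C4 and to C7. N8 has two neighbours, C7 and the furan carbon. N8-C7 rises to a double bond. C7-N9 drops to a single bond.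

Nothing was optimised in a solvent model: the gas-phase geometries are kept, and the energy in such a model is computed on them as they are; each barrier stands above the reactant at its lowest located minimum; all barriers rest on electronic energies from B3LYP-D3(BJ)/def2-SVP. This step has a barrier of 24.4 kcal/mol in the gas phase and one of 23.1 kcal/mol in a conductor-like polarizable continuum model of acetonitrile, and the shift is -1.3 kcal/mol. Taking the 86 counted steps of the class together, the median of the shifts is -2.1 kcal/mol, and -3.8 kcal/mol to -0.8 kcal/mol is the span of eight in ten; this step is one of the counted; it lies within that span. If a further step of this class is in question, the barrier in the conductor-like model of acetonitrile is estimated as the one in the gas phase less 2.1 kcal/mol, plus or minus 1.7 kcal/mol, the farthest that the span runs from its median; the margin is on the shift alone, not on how true the continuum model is; at 1.7 kcal/mol the margin is over half of the median's 2.1 kcal/mol: the rule says which way the barrier shifts rather than how far. For the step at hand, 24.4 kcal/mol less 2.1 kcal/mol gives 22.3 kcal/mol, and the calculation in the conductor-like model of acetonitrile has 23.1 kcal/mol; the two lie 0.8 kcal/mol apart, inside the margin; with nothing taken off the gap would be 1.3 kcal/mol.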